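Bonds to make and break, by label, and the drawing they come from: `C[C:6](=[CH2:8])[N-:2][N+:1]#[C:7]C1OCCO1>>C[C:6]1=[N:2][N:1]=[C:7](C2OCCO2)[CH2:8]1`. As drawn, from left to right, this step is a 1,5-electrocyclisation of an N-vinyl nitrile imine.

C7-C8 is the one new bond, and no bond breaks as drawn. On the left stands an open chain with two formal charges: N2 carries the minus and N1 the plus. C6 bears a methyl group, N2, and the terminal methylene C8 through a double bond. N1 links N2 to C7 and is triply bonded to C7. C7 also carries a dioxolane ring, attached through the ring carbon that lies between the two oxygens. On the right stands a neutral molecule with a five-membered ring made of C6, N2, N1, C7 and C8. C6-C8 drops to a single bond, N2-C6 rises to a double bond, and C7-N1 drops to a double bond. C8 is now a ring methylene, bonded to C6 and C7 and still holding both its hydrogens. The two carbons of the new bond differ as drawn: C8 has two hydrogens, and C7 has none and bears the dioxolane ring.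

Each reaction energy is taken between the reactant and the product, each at its lowest located minimum; the geometries come from B3LYP-D3(BJ)/def2-SVP and stay the same at both levels; electronic energies in the gas phase are used throughout. This step's reaction energy reads -46.6 kcal/mol at M06-2X/def2-TZVP and -51.6 kcal/mol at ωB97M-V/def2-TZVP: a shift of -5.0 kcal/mol. Among the 133 steps counted for this class, the shift has a median of -5.8 kcal/mol, eight of ten from -6.5 kcal/mol to -5.1 kcal/mol; this step, one of those counted, lies over that span. For a further step of this class, take 5.8 kcal/mol off its reaction energy at M06-2X/def2-TZVP to estimate the one at ωB97M-V/def2-TZVP, give or take 0.7 kcal/mol, as far as that span reaches from the median; the margin tells how well the one level can stand in for the other in this class, not how accurate either is. For this step the rule yields -46.6 kcal/mol less 5.8 kcal/mol, that is -52.4 kcal/mol; the value computed at ωB97M-V/def2-TZVP is -51.6 kcal/mol; 0.8 kcal/mol apart, outside the margin.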